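The forecaster thought of a thermal four-center addition on seeing `C[N:7]=[CH2:4].C/[CH:9]=[N:5]\N>>C[N:7]1[CH2:4][N:5](N)[CH:9]1C`. Partner A is `[CH2:4]=[N:7]C`, which bears C4 and N7, and partner B is `C/[CH:9]=[N:5]\N`, which bears N5 and C9. Let us read the board slowly. C4 is a bare methylene end, and N7 carries a methyl group. N5 carries an amino group, and C9 carries a methyl group and one hydrogen. On the right we have a four-membered ring of two carbons and two nitrogens. Two bonds form, C4-N5 and N7-C9, while C4-N7 and C9-N5 drop to single bonds.

The forecaster reasoned that an addition of this kind would have no easy pericyclic route. It argued that both pi bonds would be lost before the new bonds were made, and it judged that the barrier should rest on this loss. The polar character of the two partners was thought to be what would make the step accessible at all. From the structures the forecaster expected the amino group to push electron density onto N5. The forecaster mistook N5 for the most nucleophilic site present, whereas in a hydrazone that push goes mainly to the carbon, here C9, and the amino nitrogen is usually the more nucleophilic nitrogen. The forecaster reasoned that C4 would be the most electrophilic site, since a bare methylene carbon should be the least shielded. So C4-N5 should form first and should reach a typical forming distance at the saddle point. N7-C9 was thought to lag, since N7 would be only a modest nucleophile and C9 would be a poor electrophile with its methyl group. The forecaster pictured N7-C9 as the longer of the two contacts. The forecaster concluded that the overall position of the transition state would be central, with one bond far along and the other barely begun.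

Now we open the calculation. It tells us at the outset that the path runs in one stage, and its saddle point carries a single imaginary frequency of 355i cm-1. The optimised structure there has a C4-N5 distance of 1.48 Å at the transition state. The forecast of 1.88 Å for C4-N5 is 0.40 Å longer than the calculated value. For the other new bond we write down an N7-C9 distance of 2.33 Å. The forecast of 2.38 Å for N7-C9 is 0.05 Å longer than the calculated value and counts as a hit. Down at the product end we have a C4-N5 distance of 1.47 Å at the product end of the path and an N7-C9 distance of 1.48 Å.

Before any energy goes on the board, we need a convention: energies are given in electronic energy at B3LYP-D3(BJ)/def2-SVP in the gas phase, unless something else is named, and a barrier is counted from the complex of the two partners. For the height of this step the calculation delivers a barrier in electronic energy above the complex of the two partners at B3LYP-D3(BJ)/def2-SVP in the gas phase that comes to 51.4 kcal/mol. The blind forecast of 32.0 kcal/mol for the barrier in electronic energy above the complex of the two partners at B3LYP-D3(BJ)/def2-SVP in the gas phase lies 19.4 kcal/mol under the calculated value.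

What does it cost to bring each molecule into its saddle-point shape? The first entry on our board is 32.7 kcal/mol of electronic energy to distort partner A into its transition-state shape at B3LYP-D3(BJ)/def2-SVP in the gas phase. Beside it we write 23.4 kcal/mol of electronic energy to distort partner B into its transition-state shape at B3LYP-D3(BJ)/def2-SVP in the gas phase. The contact between the two then comes out as an electronic interaction energy of -9.0 kcal/mol between the two distorted partners at the transition state at B3LYP-D3(BJ)/def2-SVP in the gas phase. Across the whole step the calculation has a reaction energy of 1.6 kcal/mol in electronic energy between the minima at the two ends of the path at B3LYP-D3(BJ)/def2-SVP in the gas phase.

Let us turn to the frontier orbitals, where two pairings can be set side by side: the gap from the HOMO of partner B to the LUMO of partner A, 5.8 eV, is smaller than the gap from the HOMO of partner A to the LUMO of partner B, 7.3 eV.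

Next we follow the electrons and the bonds, and we fix our terms for that: by bond order is meant the Wiberg bond order in the IAO basis, by charge the IAO charge. Looking at the saddle point as a whole, partner A has taken up 0.34 e of charge at the transition state, and partner B has given up 0.34 e of charge at the transition state. On N7 the path takes us from N7 with a charge of -0.26 e at the reactant end of the path to N7 with a charge of -0.51 e at the transition state. On N5 we pass from N5 with a charge of -0.17 e at the reactant end of the path to N5 with a charge of -0.02 e at the transition state.

For the new bonds the calculation offers C4-N5 with a bond order of 0.91 and N7-C9 with a bond order of 0.36. The two bonds drawn double in the partners show C4-N7 with a bond order of 1.10 and C9-N5 with a bond order of 1.41. We can put this as progress along the path. C4-N5 has covered 91% of the way to its product bond order, and N7-C9 has covered 37% of the way to its product bond order. On average the two forming bonds stand at 64% of their change in bond order. As to where the saddle point stands on the path, the blind forecast that the transition state would be central does not hold: the saddle point is late.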